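`COC[C:3]1([C:8](=O)[N:9]=[N+:5]=[N-:6])CC1>>COC[C:3]1([N:9]=[C:8]=O)CC1.[N:5]#[N:6]`

`O=[C:8]([N:9]=[N+:5]=[N-:6])[C:3]1(c2cccnc2)CC1>>[N:6]#[N:5].O=[C:8]=[N:9][C:3]1(c2cccnc2)CC1`

As drawn, from left to right, either reaction is a Curtius rearrangement.

One group is swapped between these structures: the methoxymethyl member carries a methoxymethyl group on C3, and the 3-pyridyl member carries a 3-pyridyl group on that atom. The methoxymethyl group is an ether chain, joined to C3 through its methylene carbon. The 3-pyridyl group is a pyridine ring, joined to C3 through a ring carbon. All else in the drawings is alike. Each starting molecule is an acyl azide: the carbonyl carbon C8 carries an oxygen and a chain of three nitrogens, N9, N5 and N6, with N9 bonded to C8. Each also holds a cyclopropane ring. C3 is a corner of that ring and bears C8. In both reactions two bonds break, C3-C8 and N9-N5, and one forms, C3-N9. C8-N9 rises to a double bond, and N5-N6 to a triple bond. C3 gains one bond and loses another, so the changed group sits directly on a reacting atom. The products are an isocyanate, which keeps the ring and the changed group on C3, and a molecule of nitrogen built from N5 and N6.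

All barriers here are electronic energies from one level, B3LYP-D3(BJ)/def2-SVP; a barrier means, for both members, the height above the reactant at its lowest located minimum; the geometries come from the gas phase for both media; no lower barrier is named where the two lie within 1.0 kcal/mol. The methoxymethyl member comes to a barrier of 41.2 kcal/mol in the gas phase, the 3-pyridyl member to one of 38.2 kcal/mol: the 3-pyridyl member has the lower barrier, by 3.0 kcal/mol. In a conductor-like polarizable continuum model of acetonitrile one finds a barrier of 38.8 kcal/mol for the methoxymethyl member and of 37.5 kcal/mol for the 3-pyridyl member; between the two lies a gap of 1.3 kcal/mol, the 3-pyridyl member being the lower. The methoxymethyl member's barrier moves by -2.4 kcal/mol from the gas phase to the conductor-like model of acetonitrile, the 3-pyridyl member's by -0.7 kcal/mol; the gap, the 3-pyridyl member's barrier less the methoxymethyl member's, goes from -3.0 kcal/mol to -1.3 kcal/mol: a move of 1.7 kcal/mol. Over 238 counted pairs, made of 183 reactions of this class, by size, the median move is 1.4 kcal/mol for a barrier and 0.3 kcal/mol for a gap, and eight gaps of ten move by 0.7 kcal/mol or less; of the 100 pairs with a called gap in the gas phase the order is the same in the conductor-like model of acetonitrile for 85, the other way round for none and too close to call for 15; this pair is among those counted. Should a further pair of this class come up, carry the gap over from the gas phase to the conductor-like model of acetonitrile unchanged and allow 0.7 kcal/mol, which covers eight cases of ten; the barriers themselves move at least twice as far: 1.4 kcal/mol in the median against 0.3 kcal/mol; these numbers leave aside how near the continuum model comes to the truth. For this pair the gap's move is 1.7 kcal/mol: beyond the 0.7 kcal/mol that covers eight cases of ten; the pair's order holds: the 3-pyridyl member has the lower barrier in the gas phase and in the conductor-like model of acetonitrile.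

How often such an estimate holds was counted on some computed cases of the class; for further cases it may hold less often.

The gas-phase barriers are better taken from ωB97M-V/def2-TZVP, which on the same geometries gives 32.3 kcal/mol for the methoxymethyl member and 30.4 kcal/mol for the 3-pyridyl member. In acetonitrile, by the same solvent shifts as above, they become 29.9 kcal/mol for the methoxymethyl member and 29.7 kcal/mol for the 3-pyridyl member, so there the two barriers are too close to rank.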